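`Fc1cc(F)cc([C@:6]23O[C@H:1]([CH:7]=[CH:8]2)[C:3](C(F)(F)F)=[C:5]3C(F)(F)F)c1>>Fc1cc(F)cc(-[c:6]2o[cH:1][c:3](C(F)(F)F)[c:5]2C(F)(F)F)c1.[CH:8]#[CH:7]`

`FC(F)[C@@:6]12O[C@@H:1]([CH:7]=[CH:8]1)[C:3](C(F)(F)F)=[C:5]2C(F)(F)F>>FC(F)[c:6]1o[cH:1][c:3](C(F)(F)F)[c:5]1C(F)(F)F.[CH:8]#[CH:7]`

The two reactions drawn here belong to one class: read from left to right, each is a retro-Diels-Alder loss of an alkyne from a 7-oxanorbornadiene to a furan.

One swap separates the two structures: C6 carries a 3,5-difluorophenyl ring in the 3,5-difluorophenyl member and a difluoromethyl group in the difluoromethyl member. Everything else in the two drawings is identical, except that the bicyclic cores are drawn with opposite handedness, which does not affect the barriers. Each reactant is a bicycle with C6 and C1 as its bridgeheads. Three bridges join those two atoms: a lone oxygen, the two carbons of C7-C8 with their double bond, and the two carbons of C5-C3 with theirs. C5 and C3 each carry a trifluoromethyl group, and C1 carries a hydrogen.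

Now the bonds, which go alike in both members. C6-C8 and C1-C7 break, and no new bond joins atoms that were apart. The two bonds to the bridging oxygen stay in place. C6-C5 rises to a double bond, C3-C1 rises to a double bond, and C5-C3 drops to a single bond. C7-C8 goes from a double bond to a triple bond.

The varied group sits directly on a reacting atom: C6 is one end of the breaking bond C6-C8. C5, next to C6, holds one of the trifluoromethyl groups.

The products are a furan and ethyne. The five-membered furan ring is made of the oxygen, C6, C5, C3 and C1, with the varied group on C6, beside the oxygen. Ethyne comes from C7 and C8 and is the same molecule in both members.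

The zero of both barriers is the reactant at its lowest located minimum; the numbers compared are electronic energies in the gas phase; no structure is optimised anew for either level: the geometries are those of B3LYP-D3(BJ)/def2-SVP; which barrier is the lower is said only for gaps over 1.0 kcal/mol.

The barriers at M06-2X/def2-TZVP are 35.6 kcal/mol for the 3,5-difluorophenyl member and 38.5 kcal/mol for the difluoromethyl member; the gap is 2.9 kcal/mol, and the lower barrier is the 3,5-difluorophenyl member's.

At ωB97M-V/def2-TZVP, the 3,5-difluorophenyl member has a barrier of 40.0 kcal/mol and the difluoromethyl member one of 42.2 kcal/mol: the 3,5-difluorophenyl member has the lower barrier, by 2.2 kcal/mol.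

Between M06-2X/def2-TZVP and ωB97M-V/def2-TZVP the two barriers move by +4.4 kcal/mol (the 3,5-difluorophenyl member) and +3.7 kcal/mol (the difluoromethyl member); the gap, the difluoromethyl member's barrier less the 3,5-difluorophenyl member's, goes from +2.9 kcal/mol to +2.2 kcal/mol: a move of 0.7 kcal/mol.

Across 202 counted pairs of 157 reactions in this class, barriers move by 3.9 kcal/mol in the median, gaps by 0.2 kcal/mol, each taken without its sign; in eight of ten pairs the gap moves by 0.4 kcal/mol at most; the order that is called at M06-2X/def2-TZVP, in 83 pairs, stands at ωB97M-V/def2-TZVP in 77, is turned round in none and is too close to call in 6; this pair is one of those counted.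

For a further pair of this class, the gap at ωB97M-V/def2-TZVP is estimated as the gap at M06-2X/def2-TZVP, plus or minus 0.4 kcal/mol in eight cases of ten; a barrier by itself moves by 3.9 kcal/mol in the median, at least twice as far as a gap (0.2 kcal/mol); the 0.4 kcal/mol comes from the spread of the gaps' moves and says nothing of the error of either level.

For this pair the gap's move is 0.7 kcal/mol: beyond the 0.4 kcal/mol that covers eight cases of ten; the 3,5-difluorophenyl member has the lower barrier at M06-2X/def2-TZVP and at ωB97M-V/def2-TZVP alike: the order holds.

How often such an estimate holds was counted on some computed cases of the class; for further cases it may hold less often.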